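Can you walk me through this step, bond by bond, and tell me how high its barrier is?

Look at the groups around the reacting atoms in the drawing: `c1(C)c2ccc(cc2oc(c1)=O)NCC[N:3](CCN)CCN.C[CH2:1][Br:5]>>c12cc(NCC[N+:3]([CH2:1]C)(CCN)CCN)ccc2c(cc(o1)=O)C.[Br-:5]`. N3 bears three carbon chains: two aminoethyl arms and a third arm that ends in the amine nitrogen on the fused ring system. C1 is a methylene carbon that bears a methyl group and Br5. N3-C1 forms and C1-Br5 breaks, and in the product N3 bears a formal positive charge beside a bromide anion.

In kind, the step is a halide displacement at carbon by a tertiary amine.

What would one expect from these structures? The forecaster reasoned that the separating charges would find help only within the molecule. It thought that the methyl group on C1 would raise the barrier and that bromide as a good leaving group would lower it. The forecaster argued that the flexible aminoethyl arms and the aryl amine hydrogen could curl around to reach the departing bromine. These contacts were expected to lower the barrier noticeably. The forecaster reasoned that the two partners would have some such contact too, which should offset part of the gain. At the saddle point, C1-Br5 should be stretched beyond its normal length. The forecaster expected N3-C1 to stay clearly longer than a finished bond, given the substituents on N3.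

Now for the geometry. The optimised structures supply two reference lengths: C1-Br5 at 1.95 Å at the path's start and N3-C1 at 1.51 Å in the path's last minimum. The saddle point has lengths of 1.99 Å for N3-C1 and 2.54 Å for C1-Br5 at the saddle point. On N3-C1, the guess of 2.08 Å for N3-C1 ended up 0.09 Å too long. The forecast of 2.55 Å for C1-Br5 was 0.01 Å too long.

How far has each bond changed in that picture? GFN2-xTB yielded both the charges and the Wiberg bond orders. The computation gives a bond order of 0.36 for N3-C1 at the saddle point and a bond order of 0.52 for C1-Br5. And which partner supplies the electrons? The substrate has given up charge at the transition state, and the bromoethane has taken up charge at the transition state.

That leaves your question about the energy.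

Geometries and energies stem from OrbMol v2, which is a neural network potential.

For the energies here, values are gas-phase electronic energy, measured from the two partners' complex, if nothing else is said. This step comes out with a barrier of 30.0 kcal/mol. The blind guess of 22.0 kcal/mol for the barrier turned out 8.0 kcal/mol too low. The path began from one starting conformer. The potential mimics ωB97M-V with def2-TZVPD.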